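`CCC[CH2:9][OH:7].C1COC([CH:5]=[O:6])O1`

A propyl chain sits on C9, and C9 also carries H9 and the oxygen O7, which in turn carries H7. The other molecule holds a five-membered ring with two oxygens in it. The ring carbon between those two oxygens carries C5, and C5 is double-bonded to O6. The reaction as drawn is `CCC[CH2:9][OH:7].C1COC([CH:5]=[O:6])O1>>CCC[CH:9]=[O:7].C1COC([CH2:5][OH:6])O1`. The step drawn here, read from left to right, is an uncatalysed transfer of two hydrogens from an alcohol to a carbonyl group. The drawing swaps the groups: an alcohol and an aldehyde go in, and an aldehyde and an alcohol come out. H9-C5 and H7-O6 form, and H9-C9 and O7-H7 break. C9-O7 rises to a double bond, and C5-O6 drops to a single bond.

The forecaster reasoned that the barrier would be set by H9 moving between two carbons that would not be strongly polarized toward each other, and that O7 would still hold H7. It reasoned that the two ring oxygens should help C5 take up H9 and that the propyl chain should help C9 give it up. It concluded that the transition state would be central. The forecaster pictured H7 already reaching from O7 toward O6 in the complex. It reasoned that electron density would build on O6 as H9 began to move, and that this would pull H7 across. The forecaster expected O7-H7 to loosen before H7-O6 had formed. It reasoned that H7 would complete its move in a first part of the path and that the shift of H9 would fill the remainder. It concluded that the path would run in two stages.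

Now to the calculation: here the level is B3LYP-D3(BJ)/def2-SVP in the gas phase, energies are told in electronic energy and a barrier is measured from the complex of the two partners, save where something else is named. By bond order is meant the Wiberg bond order in the IAO basis.

Look at H9 between C5 and C9, and at H7 between O6 and O7. Once 49% of the stretch of the path in which the bonds change lies behind, the electronic energy at B3LYP-D3(BJ)/def2-SVP in the gas phase has come to 22.6 kcal/mol above the complex of the two partners; H9-C5 measures 1.40 Å (bond order 0.38), H7-O6 measures 1.32 Å (0.30), H9-C9 measures 1.30 Å (0.54), O7-H7 measures 1.08 Å (0.57).

Where does the transition state lie? The transition state is reached at 53% of the stretch of the path in which the bonds change. The blind forecast that the transition state would be central holds: the four forming and breaking bonds have made 48% of their change in bond order at the transition state, on average: by that measure (under 40% early, over 60% late) it is central; where it lies on the way, in per cent of the stretch, is another measure.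

How high is that saddle point? The climb there comes out as a 30.0 kcal/mol barrier in electronic energy above the complex of the two partners at ωB97M-V/def2-TZVP//B3LYP-D3(BJ)/def2-SVP in the gas phase. Beside it stands a 23.4 kcal/mol barrier in electronic energy above the complex of the two partners at B3LYP-D3(BJ)/def2-SVP in the gas phase. The blind forecast of 34.0 kcal/mol for the barrier in electronic energy above the complex of the two partners at B3LYP-D3(BJ)/def2-SVP in the gas phase was 10.6 kcal/mol too high.

Do the two bonds that break, H9-C9 and O7-H7, change one after the other? Along the path H9-C9 and O7-H7 change together. At H7, O7-H7 reaches half of its change at 55% of the stretch of the path in which the bonds change, and H7-O6 reaches half of its change at 55% of that stretch. The blind forecast that O7-H7 would change before H7-O6 along the path stays open: the calculation does not settle it. On the shape of the path, the forecast that the path would run in two stages does not hold: the path runs in one stage.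

Then look again at H9-C9 and O7-H7, and at the two bonds that form, H9-C5 and H7-O6. Once 75% of the stretch of the path in which the bonds change lies behind, the electronic energy at B3LYP-D3(BJ)/def2-SVP in the gas phase has come to 9.3 kcal/mol above the complex of the two partners; H9-C5 measures 1.12 Å (bond order 0.82), H7-O6 measures 0.99 Å (0.70), H9-C9 measures 1.69 Å (0.11), O7-H7 measures 1.47 Å (0.17). The path goes on beyond the point at 75% of that stretch: the energy there is still 17.4 kcal/mol above the minimum at the product end of the path. The calculation gives a reaction energy that comes to -8.1 kcal/mol in electronic energy between the minima at the two ends of the path at B3LYP-D3(BJ)/def2-SVP in the gas phase.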